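The question is which way round the azide `CCN=[N+]=[N-]` adds to the alkyne `C#Cc1ccco1`, and how high the barrier of each orientation is.

Start with the structures as drawn. In `CC[N:3]=[N+:2]=[N-:5]` the ethyl group sits on N3, the nitrogen at one end of the azide chain. N2 in the middle carries the positive formal charge, and N5 at the other end carries the negative one and bears no substituent. In `c1coc([C:6]#[CH:1])c1` the furan ring sits directly on the alkyne carbon C6, while its partner C1 bears a hydrogen. Each reactant has one substituted and one unsubstituted reacting end, and two pairings are open.

The first pairing is the substituted carbon at substituted nitrogen path, `CC[N:3]=[N+:2]=[N-:5].c1coc([C:6]#[CH:1])c1>>CC[n:3]1[n:2][n:5][cH:1][c:6]1-c1ccco1`: N3-C6 forms and N5-C1 forms. It leads to `CCn1nncc1-c1ccco1`, in which the ethyl group and the furan ring stand on neighbouring atoms of the new five-membered ring. The other pairing is the substituted carbon at terminal nitrogen path, `CC[N:3]=[N+:2]=[N-:5].c1coc([C:6]#[CH:1])c1>>CC[n:3]1[n:2][n:5][c:6](-c2ccco2)[cH:1]1`: here N3-C1 forms and N5-C6 forms. It leads to `CC[n:3]1[cH:1][c:6](-c2ccco2)[n:5][n:2]1`, in which C1 lies between the atom with the ethyl group and the atom with the furan ring.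

The forecaster reasoned that the substituted carbon at substituted nitrogen path would press the furan ring and the ethyl group against each other at the transition state. It thought that the furan ring might have to twist out of conjugation with the alkyne to relieve this, and that the other path would suffer no such penalty. The forecaster judged that the orbital match between the partners would be nearly balanced between the two orientations. The forecaster expected that the substituted carbon at terminal nitrogen path would have the lower barrier.

For the energies, unless something else is named, barriers are counted from the separated molecules and given in electronic energy, in the gas phase, at ωB97M-V/def2-TZVP//B3LYP-D3(BJ)/def2-SVP. The blind forecast that the substituted carbon at terminal nitrogen path would have the lower barrier does not hold: the barrier in electronic energy above the separated molecules at ωB97M-V/def2-TZVP//B3LYP-D3(BJ)/def2-SVP in the gas phase on the substituted carbon at terminal nitrogen path, 18.2 kcal/mol, and that on the substituted carbon at substituted nitrogen path, 18.0 kcal/mol, are about the same.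

The size of the gap comes next: the barrier in electronic energy above the separated molecules at ωB97M-V/def2-TZVP//B3LYP-D3(BJ)/def2-SVP in the gas phase of the substituted carbon at substituted nitrogen path and that of the substituted carbon at terminal nitrogen path lie 0.2 kcal/mol apart, which counts as about the same. The substituted carbon at substituted nitrogen path and the substituted carbon at terminal nitrogen path lie too close to name a winner.

The answer now turns to the transition states, where the reacting atoms form a ring of five atoms on each path. Bond orders are Wiberg bond orders in the IAO basis, at B3LYP-D3(BJ)/def2-SVP. The forming bonds give the first measure: N5-C1 at the transition state of the substituted carbon at substituted nitrogen path, 2.11 Å, is shorter than N3-C6, 2.26 Å. In terms of progress, at the transition state of the substituted carbon at substituted nitrogen path, N5-C1 and N3-C6 are about equally far along. Turning to the pair N3-C1 and N5-C6, N3-C1 at the transition state of the substituted carbon at terminal nitrogen path, 2.14 Å, is shorter than N5-C6, 2.28 Å. In terms of progress, at the transition state of the substituted carbon at terminal nitrogen path, N3-C1 and N5-C6 are about equally far along.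

Where each saddle point stands between reactants and product is one further question: the transition state is early in both paths. The two paths are about the same in the mean share of their change in bond order that the two forming bonds have made and the synchronicity, all at the transition state.

On the product side, the reaction energy in electronic energy between the separate, relaxed molecules of the two sides at ωB97M-V/def2-TZVP//B3LYP-D3(BJ)/def2-SVP in the gas phase on the substituted carbon at substituted nitrogen path, -76.0 kcal/mol, is higher than that on the substituted carbon at terminal nitrogen path, -77.4 kcal/mol. A second pair of barriers completes the comparison: the barrier in electronic energy above the separated molecules at B3LYP-D3(BJ)/def2-SVP in the gas phase on the substituted carbon at substituted nitrogen path, 11.7 kcal/mol, is lower than that on the substituted carbon at terminal nitrogen path, 12.8 kcal/mol.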